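Problem. Consider the rearrangement `C[C:5](=O)[CH:4](O)[CH2:8][OH:1]>>C[C:5](=O)[CH2:8][CH:4](O)[OH:1]`. How high is the barrier of this step, and what is its reaction energy? Unless something else is named, an energy here is an electronic energy at B3LYP-D3(BJ)/def2-SVP in the gas phase, and a barrier is counted from the minimum at the reactant end of the path.

Solution. What has to be known at the start is which bonds change. In the reactant C4 bears a hydroxyl group and the acetyl carbon C5, and its neighbour C8 bears the hydroxyl oxygen O1. In the product the acetyl carbon sits on C8 and O1 sits on C4. So C4-C5 breaks and C8-O1 breaks, while C8-C5 forms and C4-O1 forms. The reacting atoms make a ring of four atoms at the transition state.

What would one say of the cost from the structures alone? The forecaster reasoned that two groups migrating in opposite directions across one carbon-carbon bond should be hard to move thermally. It reasoned that the carbonyl group could take up negative charge as the acetyl carbon departs, and that the hydroxyl group on C4 could support positive character there. The forecaster concluded that these effects would ease the climb but that the lack of a surrounding medium should keep it very large. The forecaster thought the breaking carbon-carbon bond would be greatly stretched while the acetyl group still bridges. It expected the oxygen to migrate with a tighter bridge.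

How high is the climb, then? The located saddle point, with a single imaginary frequency of 966i cm-1, corresponds to a 98.4 kcal/mol barrier in electronic energy above the minimum at the reactant end of the path at B3LYP-D3(BJ)/def2-SVP in the gas phase. The blind forecast of 62.0 kcal/mol for the barrier in electronic energy above the minimum at the reactant end of the path at B3LYP-D3(BJ)/def2-SVP in the gas phase came out 36.4 kcal/mol too low.

Where do the four reacting bonds stand at that point? The optimised structure has C8-C5 at 2.17 Å and C4-O1 at 2.16 Å and C4-C5 at 2.31 Å and C8-O1 at 1.98 Å at the transition state. For the carbon-carbon bond that breaks, the forecast of 2.15 Å for C4-C5 came out 0.16 Å too short. On the carbon-oxygen side, the forecast of 2.00 Å for C8-O1 came out 0.02 Å too long, which counts as a hit.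

How far has each bond changed? For this question, bond orders are Wiberg bond orders in the IAO basis and charges are IAO charges. Among the breaking bonds, C4-C5 stands at 79% of its change in bond order at the transition state and C8-O1 stands at 67% of its change in bond order. Among the forming bonds, C8-C5 stands at 31% of its change in bond order and C4-O1 stands at 22% of its change in bond order. As for the whole set, the four forming and breaking bonds have made 50% of their change in bond order on average, and the path has a single stage.

What remains is the balance between the two minima, which the calculation puts at a -9.7 kcal/mol reaction energy in electronic energy between the minima at the two ends of the path at B3LYP-D3(BJ)/def2-SVP in the gas phase.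

Answer: a barrier of 98.4 kcal/mol in electronic energy above the minimum at the reactant end of the path at B3LYP-D3(BJ)/def2-SVP in the gas phase; a reaction energy of -9.7 kcal/mol in electronic energy between the minima at the two ends of the path at B3LYP-D3(BJ)/def2-SVP in the gas phase.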